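`CS/[CH:4]=[CH:3]/[CH:9]=[CH2:1].O=C/[CH:8]=[CH:5]/C(F)(F)F`

What can be trusted before any calculation is the drawing, so start there. The dienophile `O=C/[CH:8]=[CH:5]/C(F)(F)F` carries an aldehyde group on C8 and a trifluoromethyl group on C5, and these two carbons are joined by the double bond that reacts. The diene has a methylene end, C1, and at its other end C4 bears the group that varies. The whole change, with its labels, is written for the methylthio member as `CS/[CH:4]=[CH:3]/[CH:9]=[CH2:1].O=C/[CH:8]=[CH:5]/C(F)(F)F>>CS[C@@H:4]1[CH:3]=[CH:9][CH2:1][C@@H:8](C=O)[C@@H:5]1C(F)(F)F`.

What happens in every member? Two new bonds form, C1-C8 and C4-C5, and the reacting atoms make a ring of six. C1-C9 drops to a single bond, C3-C4 drops to a single bond, C8-C5 drops to a single bond, and C9-C3 rises to a double bond.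

What differs? The diene is `[CH2:1]=[CH:9]/[CH:3]=[CH:4]/SC` in the methylthio member, `[CH2:1]=[CH:9]/[CH:3]=[CH:4]/C` in the methyl member, `[CH2:1]=[CH:9]/[CH:3]=[CH:4]/[N+](=O)[O-]` in the nitro member and `[CH2:1]=[CH:9]/[CH:3]=[CH:4]/OC` in the methoxy member. In the methylthio and methoxy members C4 is bonded to an atom that carries a methyl group: sulfur in one, oxygen in the other. In the nitro member C4 is bonded to a nitrogen with a formal positive charge, and in the methyl member to a carbon. In all four the varied group sits directly on a carbon that gains a new bond, and C5, with its trifluoromethyl group, stands at the other end of that bond.

What might this group do to the barrier? The forecaster reasoned that the aldehyde and trifluoromethyl groups would make the dienophile strongly electron-poor. The forecaster reasoned that whatever raised the electron density of the diene should bring the barrier down. The forecaster expected that the methylthio member would have the lowest barrier, because sulfur's lone pairs should lift the diene's occupied level more than oxygen's. The forecaster judged that the methoxy member would come second. The forecaster thought that methyl would be only a weak donor and that its member should come third. The forecaster reasoned that the nitro group would deplete the diene, and that the nitro member should have the highest barrier.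

Those are claims, and claims need numbers. Unless something else is named, an energy here is an electronic energy at ωB97M-V/def2-TZVP on geometries from B3LYP-D3(BJ)/def2-SVP in the gas phase, and a barrier is counted from the separated molecules.

Now the four barriers. The blind forecast that the barriers would rise in the order the methylthio member, the methoxy member, the methyl member and the nitro member holds as far as the calculation tells them apart: in rising order of the barrier in electronic energy above the separated molecules at ωB97M-V/def2-TZVP//B3LYP-D3(BJ)/def2-SVP in the gas phase: the methyl member, 14.5 kcal/mol, and the methylthio member, 15.1 kcal/mol, and the methoxy member, 15.5 kcal/mol, about the same; the nitro member, 17.6 kcal/mol.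

How wide is the spread? The series covers a range of 3.1 kcal/mol between the lowest and the highest value of the barrier in electronic energy above the separated molecules at ωB97M-V/def2-TZVP//B3LYP-D3(BJ)/def2-SVP in the gas phase in the series. A sceptic then asks whether a second set of energies has a spread of its own. That set gives a range of 2.8 kcal/mol between the lowest and the highest value of the barrier in electronic energy above the separated molecules at B3LYP-D3(BJ)/def2-SVP in the gas phase in the series.

What does each ring cost or release overall? The product `CS[C@@H]1C=CC[C@@H](C=O)[C@@H]1C(F)(F)F` comes with a reaction energy for the methylthio member of -45.4 kcal/mol in electronic energy between the separate, relaxed molecules of the two sides at ωB97M-V/def2-TZVP//B3LYP-D3(BJ)/def2-SVP in the gas phase. Closing `C[C@@H]1C=CC[C@@H](C=O)[C@@H]1C(F)(F)F` brings a reaction energy for the methyl member of -46.3 kcal/mol in electronic energy between the separate, relaxed molecules of the two sides at ωB97M-V/def2-TZVP//B3LYP-D3(BJ)/def2-SVP in the gas phase. For `O=C[C@@H]1CC=C[C@@H]([N+](=O)[O-])[C@H]1C(F)(F)F` the calculation has a reaction energy for the nitro member of -44.4 kcal/mol in electronic energy between the separate, relaxed molecules of the two sides at ωB97M-V/def2-TZVP//B3LYP-D3(BJ)/def2-SVP in the gas phase. The last product, `CO[C@@H]1C=CC[C@@H](C=O)[C@@H]1C(F)(F)F`, stands at a reaction energy for the methoxy member of -42.3 kcal/mol in electronic energy between the separate, relaxed molecules of the two sides at ωB97M-V/def2-TZVP//B3LYP-D3(BJ)/def2-SVP in the gas phase.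

Energies leave the geometry of the saddle point unexamined, and that comes next. Bond orders are Wiberg bond orders in the IAO basis and charges are IAO charges, at B3LYP-D3(BJ)/def2-SVP.

How far has the reaction come there? The transition state is early in all four members.

Take the new bond that touches the varied group. In rising order of the length of C4-C5 at the transition state: the methyl member, 2.14 Å, and the methylthio member, 2.14 Å, and the nitro member, 2.15 Å, about the same; the methoxy member, 2.21 Å.

The methoxy member needs a look at both new bonds. C4-C5 at the transition state of the methoxy member, 2.21 Å, is shorter than C1-C8, 2.30 Å, and C4-C5 and C1-C8 are about equally far along at the transition state of the methoxy member. The remaining members have C1-C8 measuring 2.40 Å at the transition state of the methyl member, C1-C8 measuring 2.32 Å at the transition state of the methylthio member and C1-C8 measuring 2.37 Å at the transition state of the nitro member.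

What does the group do to the charge on the atom that bears it? In rising order of the charge on C4 at the transition state: the methylthio member, -0.20 e; the nitro member, -0.08 e, and the methyl member, -0.07 e, about the same; the methoxy member, 0.11 e.

The partner of that atom across the new bond is C5. Here the calculation has a charge of -0.17 e on C5 at the transition state of the methylthio member and a charge of -0.17 e on C5 at the transition state of the methyl member. The same atom carries a charge of -0.15 e on C5 at the transition state of the nitro member and a charge of -0.20 e on C5 at the transition state of the methoxy member.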